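How far along its path does the saddle point of this step lie, and does it stand with the others of its class?

Let us begin at the reactant end of the path, where two separate molecules have yet to change a single bond. The reaction as drawn is `[CH:9]#[N+:6][CH2-:1].COC(=O)CC[C:7]#[CH:2]>>COC(=O)CC[C:7]1=[CH:2][CH2:1][N:6]=[CH:9]1`.

The step drawn here, read from left to right, is a 1,3-dipolar cycloaddition of a nitrile ylide to an alkyne.

Take the partners one at a time. The nitrile ylide `[CH:9]#[N+:6][CH2-:1]` is a short chain of three heavy atoms. C9 carries one hydrogen and is joined by a triple bond to N6, the middle atom, which has a formal positive charge. N6 is joined by a single bond to C1, a methylene end with a formal negative charge.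

The alkyne `COC(=O)CC[C:7]#[CH:2]` has its triple bond between C7 and C2. C2 is the open end of the alkyne and carries one hydrogen. C7 carries no hydrogen; it bears a chain of two methylene groups, and the chain ends in a methyl ester group. The ester group is therefore two carbons away from C7, and none of its bonds is touched in this step.

Now put the two partners side by side and read off what the drawing asks for. Two bonds form: C9-C7 joins the hydrogen-bearing end of the ylide to the alkyne carbon that holds the chain, and C1-C2 joins the methylene end of the ylide to the open end of the alkyne. No bond is drawn as breaking.

The product is `COC(=O)CC[C:7]1=[CH:2][CH2:1][N:6]=[CH:9]1`, and its ring has five atoms. Walk around it from the chain. C7 still holds the chain with the ester group and is joined by a double bond to C2, which keeps its one hydrogen. C2 is bonded to C1, still a methylene group, and C1 is bonded to N6. The carbon-nitrogen triple bond of the ylide is now drawn as a double bond, and C9 keeps its hydrogen and closes the ring onto C7. The product as drawn has no formal charges.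

A bond's progress is the share made of its change in Wiberg bond order from end to end of the path; the energies, electronic, in the gas phase, at B3LYP-D3(BJ)/def2-SVP, count from the complex of the two partners.

The barrier comes to 13.0 kcal/mol, the reaction energy to -85.9 kcal/mol.

The saddle point has C9-C7 at 2.45 Å (bond order 0.21) and C1-C2 at 2.47 Å (bond order 0.22).

At the saddle point the two forming bonds have come 20% of their way on the mean; its class, 207 steps computed alike, has a median of 19%, with eight of ten from 16% to 20%: this step lies at the upper edge of that span, within a point of its end.

Of these steps the half with a reaction energy of -86.8 kcal/mol or under has its saddle points at a median of 18%, the other half at 19%: within a point of each other: in this class the two halves do not part; this step is of the less downhill half.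

Beside two other classes computed alike, from the most downhill on, each with its median reaction energy and the median of how far the bonds have come at its saddle points: this step's class, 207 steps: -86.8 kcal/mol, 19%; a 1,3-dipolar cycloaddition of a nitrile oxide to an alkene, 1,493 steps: -34.6 kcal/mol, 26%; a ring opening of an aziridine to an azomethine ylide, 51 steps: -1.2 kcal/mol, 58%.

A next step of this step's class has 3 points to allow for around the class's median: eight of ten or more of its steps keep within that. At the more reliable ωB97M-V/def2-TZVP the median reaction energy for the 1,3-dipolar cycloaddition of a nitrile oxide to an alkene would be about -45 kcal/mol in place of -34.6 kcal/mol. At ωB97M-V/def2-TZVP the median reaction energy for the ring opening of an aziridine to an azomethine ylide would be about +7 kcal/mol in place of -1.2 kcal/mol, so over half of the steps counted for it are uphill, not downhill.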